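Question: when `C[N-:9][N+:5]#[C:6]C(F)(F)F` adds across the double bond of `CC(C)/[CH:8]=[CH:4]/C`, which two orientations are open, and how do they compare at their transition states?

The answer starts from the groups on the reacting atoms. In the nitrile imine, C6 carries the trifluoromethyl group and is joined by a triple bond to N5. N5 bears a formal positive charge and is bonded to N9. N9 bears a formal negative charge and carries a methyl group. The alkene is trans as drawn. C8 carries an isopropyl group, C4 carries a methyl group, and these two carbons share the double bond. The chain of three atoms has C6 and N9 as its ends, and the alkene has C8 and C4 as its ends. Two pairings of these ends are possible.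

Path 2 is drawn as `C[N-:9][N+:5]#[C:6]C(F)(F)F.CC(C)/[CH:8]=[CH:4]/C>>CC(C)[C@@H:8]1[C:6](C(F)(F)F)=[N:5][N:9](C)[C@H:4]1C`. On this path C6-C8 forms and N9-C4 forms. Path 1 is drawn as `C[N-:9][N+:5]#[C:6]C(F)(F)F.CC(C)/[CH:8]=[CH:4]/C>>CC(C)[C@H:8]1[N:9](C)[N:5]=[C:6](C(F)(F)F)[C@@H:4]1C`. Here C6-C4 forms and N9-C8 forms. In both, the alkene bond C8-C4 drops to a single bond and the triple bond C6-N5 drops to a double bond. Each product holds a five-membered ring of C6, N5, N9, C8 and C4. Path 2 sets the isopropyl-bearing carbon next to the trifluoromethyl-bearing carbon, and path 1 sets it next to the methyl-bearing nitrogen.

From the structures one would expect the alkyl groups on both alkene carbons to polarise the double bond only weakly. The forecaster reasoned that the size of the groups at the forming bonds would be the main factor. It thought that the trifluoromethyl group would take up more room than the methyl group on N9, and that the isopropyl group would take up more room than the methyl group on C4. The forecaster judged that room at C6 would count the most. Path 2 would put the two largest groups on the forming bond C6-C8, and that should raise its transition state noticeably. Path 1 would pair C6 with the methyl-bearing C4, and it would set the isopropyl-bearing C8 beside N9. The electronic side should also lean mildly to path 1. The forecaster expected that path 1 would have the lower barrier.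

Unless something else is named, an energy here is an electronic energy at ωB97M-V/def2-TZVP on geometries from B3LYP-D3(BJ)/def2-SVP in the gas phase and a barrier is counted from the separated molecules. Concerning the two barriers, the blind forecast that path 1 would have the lower barrier does not hold: the barrier in electronic energy above the separated molecules at ωB97M-V/def2-TZVP//B3LYP-D3(BJ)/def2-SVP in the gas phase on path 1, 6.9 kcal/mol, and that on path 2, 6.4 kcal/mol, are about the same.

Each path can now be followed to its saddle point, where the reacting atoms C6, N5, N9, C8 and C4 form a ring of five atoms on both paths. How far apart do the new partners stand? The calculation places them at 2.24 Å for C6-C8 and 2.64 Å for N9-C4 at the transition state of path 2. The matching optimised structure has 2.29 Å for C6-C4 and 2.58 Å for N9-C8 at the transition state of path 1.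

Put as a gap between the paths, the barrier in electronic energy above the separated molecules at ωB97M-V/def2-TZVP//B3LYP-D3(BJ)/def2-SVP in the gas phase of path 2 and that of path 1 lie 0.5 kcal/mol apart, which counts as about the same. Path 2 and path 1 lie too close to name a winner.

What remains is a comparison of the two saddle points themselves. For the progress of the forming bonds, by bond order is meant the Wiberg bond order in the IAO basis, at B3LYP-D3(BJ)/def2-SVP. The mean share of their change in bond order that the two forming bonds have made at the transition state of path 1, 20%, and that at the transition state of path 2, 21%, are about the same. The transition state is early in both paths. The balance between the two forming bonds is the next point: the synchronicity at the transition state of path 2, 0.74, is smaller than that at the transition state of path 1, 0.80.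

Beyond the saddle points lie the two ring products, `CC(C)[C@@H]1C(C(F)(F)F)=NN(C)[C@H]1C` and `CC(C)[C@@H]1[C@@H](C)C(C(F)(F)F)=NN1C`. As for their energies, the reaction energy in electronic energy between the separate, relaxed molecules of the two sides at ωB97M-V/def2-TZVP//B3LYP-D3(BJ)/def2-SVP in the gas phase on path 1, -75.0 kcal/mol, and that on path 2, -74.7 kcal/mol, are about the same. One further look at the two barriers remains: the barrier in electronic energy above the separated molecules at B3LYP-D3(BJ)/def2-SVP in the gas phase on path 1, 1.2 kcal/mol, and that on path 2, 1.0 kcal/mol, are about the same.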